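`COC(=O)c1cccc([N:8]2[CH2:1][C:6]2(C#N)C#N)c1`

Two cyano groups sit on C6, two hydrogen atoms on C1 and an aryl ring on N8 in the reaction `COC(=O)c1cccc([N:8]2[CH2:1][C:6]2(C#N)C#N)c1>>COC(=O)c1cccc([N+:8](=[CH2:1])[C-:6](C#N)C#N)c1`. As drawn, from left to right, this step is a ring opening of an aziridine to an azomethine ylide. The reactant is built around a three-membered ring of N8, C1 and C6, neutral as drawn, in which each ring atom is joined to the other two by single bonds. C6 is a quaternary carbon: its four bonds go to N8, to C1 and to the carbons of the two cyano groups. C1 is the methylene carbon of the ring and bears nothing beyond its two hydrogen atoms. N8 is a tertiary amine nitrogen, with single bonds to C1, to C6 and to a carbon of the benzene ring. That benzene ring carries one further substituent, a methyl ester group, placed meta to N8. The ester group and the cyano groups are drawn unchanged on both sides of the reaction. One bond breaks in the step: C6-C1, the ring bond between the dicyano carbon and the methylene carbon. N8-C1 rises to a double bond. The product `[CH2:1]=[N+:8](c1cccc(C(=O)OC)c1)[C-:6](C#N)C#N` has an open chain of three atoms, with N8 in the middle, joined to C1 and to C6. N8 now bears a formal positive charge and a double bond to the methylene end, and C6 bears a formal negative charge beside its two cyano groups. Reactant and product are isomers. Geometries from B3LYP-D3(BJ)/def2-SVP; on them electronic energies in the gas phase, barriers from the reactant at its lowest located minimum. Between B3LYP-D3(BJ)/def2-SVP and B3LYP-D3(BJ)/def2-TZVP this step's barrier moves by +0.6 kcal/mol: from 24.7 kcal/mol to 25.3 kcal/mol. For that change the class's median is +0.6 kcal/mol over 57 steps computed alike; eight of ten lie between 0.0 kcal/mol and +0.6 kcal/mol; this step lies at the upper edge of that span. The barrier at B3LYP-D3(BJ)/def2-SVP with the class's median added came within 0.6 kcal/mol of the barrier at B3LYP-D3(BJ)/def2-TZVP in eight of ten or more of these steps: allow for as much on a next step of the class. Held against this step: the sum, 25.3 kcal/mol, lies 0.0 kcal/mol from the barrier at B3LYP-D3(BJ)/def2-TZVP, 25.3 kcal/mol: inside the allowance. On the same geometries the more reliable ωB97M-V/def2-TZVP gives this step a barrier of 32.8 kcal/mol.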